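`O=c1o[cH:5][cH:9][cH:6][c:7]1C(F)(F)F.O=[N+]([O-])c1ccc([C:8]#[CH:1])cc1`

How can one saddle point have several different barriers?

Start with the structures. In the ring molecule, C7 carries the trifluoromethyl group and stands next to the carbonyl carbon, while C5 carries a hydrogen and is bonded to the ring oxygen. In the other molecule, C8 carries the nitrophenyl ring, and C1, at the far end of the triple bond, carries a hydrogen. The reaction as drawn is `O=c1o[cH:5][cH:9][cH:6][c:7]1C(F)(F)F.O=[N+]([O-])c1ccc([C:8]#[CH:1])cc1>>O=C1O[C@H:5]2[CH:9]=[CH:6][C@:7]1(C(F)(F)F)[C:8](c1ccc([N+](=O)[O-])cc1)=[CH:1]2`.

As drawn, from left to right, this step is a Diels-Alder reaction of a 2-pyrone with an alkyne.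

Two bonds form, C7-C8 and C5-C1, and C6-C9 rises to a double bond, while C1-C8 drops from a triple to a double bond, and C5-C9 and C6-C7 drop to single bonds. How high is the saddle point on the way there? What happens to that height when the kind of energy changes? And from where does the count begin?

We need a convention for the reference value: barriers are counted from the separated molecules; unless something else is named they are given in electronic energy, in the gas phase, at ωB97M-V/def2-TZVP//B3LYP-D3(BJ)/def2-SVP. For this step the calculation finds a barrier of 23.6 kcal/mol in electronic energy above the separated molecules at ωB97M-V/def2-TZVP//B3LYP-D3(BJ)/def2-SVP in the gas phase.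

Now go through the kinds of energy. Zero-point energy is the vibrational energy that a molecule keeps even at absolute zero. Going from electronic energy to electronic energy with zero-point energy at B3LYP-D3(BJ)/def2-SVP in the gas phase moves the barrier, counted from the separated molecules, by 0.4 kcal/mol, which counts as about the same. With this term included, the saddle point carries a barrier of 24.0 kcal/mol in electronic energy with zero-point energy above the separated molecules at ωB97M-V/def2-TZVP//B3LYP-D3(BJ)/def2-SVP in the gas phase.

Enthalpy is the next kind. Going from electronic energy to enthalpy at B3LYP-D3(BJ)/def2-SVP in the gas phase moves the barrier, counted from the separated molecules, by 0.1 kcal/mol, which counts as about the same. The saddle point here carries a barrier of 23.7 kcal/mol in enthalpy above the separated molecules at ωB97M-V/def2-TZVP//B3LYP-D3(BJ)/def2-SVP in the gas phase.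

Then comes free energy. Going from electronic energy to free energy (harmonic, 1 atm) at B3LYP-D3(BJ)/def2-SVP in the gas phase raises the barrier, counted from the separated molecules, by 13.0 kcal/mol. The step now shows a barrier of 36.6 kcal/mol in free energy (harmonic, 1 atm) above the separated molecules at ωB97M-V/def2-TZVP//B3LYP-D3(BJ)/def2-SVP in the gas phase.

The treatment of low modes is a further choice, and with it the calculation has a barrier of 38.1 kcal/mol in free energy (low modes after Grimme, 1 atm) above the separated molecules at ωB97M-V/def2-TZVP//B3LYP-D3(BJ)/def2-SVP in the gas phase.

The standard state is another choice. With the harmonic treatment, the step shows a barrier of 34.7 kcal/mol in free energy (harmonic, 1 M) above the separated molecules at ωB97M-V/def2-TZVP//B3LYP-D3(BJ)/def2-SVP in the gas phase. With the low modes treated as well, it shows a barrier of 36.2 kcal/mol in free energy (low modes after Grimme, 1 M) above the separated molecules at ωB97M-V/def2-TZVP//B3LYP-D3(BJ)/def2-SVP in the gas phase.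

So far the count has begun at the separated molecules. What if it begins at the complex that the two partners form? From that zero, the calculation has a barrier of 29.6 kcal/mol in electronic energy above the complex of the two partners at ωB97M-V/def2-TZVP//B3LYP-D3(BJ)/def2-SVP in the gas phase. The free-energy count from the same zero comes out as a barrier of 30.7 kcal/mol in free energy (low modes after Grimme, 1 M) above the complex of the two partners at ωB97M-V/def2-TZVP//B3LYP-D3(BJ)/def2-SVP in the gas phase. Counted from the complex of the two partners the barrier in electronic energy at B3LYP-D3(BJ)/def2-SVP in the gas phase is 8.2 kcal/mol higher than counted from the separated molecules. Keep basis-set superposition in mind: with a double-zeta basis, partners that sit close use each other's basis functions, so the complex and the saddle point both come out a few kcal/mol too low relative to the separated molecules.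

Where does the step lead?

The step shows a -25.4 kcal/mol reaction energy in electronic energy between the minima at the two ends of the path at B3LYP-D3(BJ)/def2-SVP in the gas phase.

The step has a -30.3 kcal/mol reaction energy in electronic energy between the minima at the two ends of the path at ωB97M-V/def2-TZVP//B3LYP-D3(BJ)/def2-SVP in the gas phase.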